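`C[C@H:8]1[C:4](=O)[O:6][C@@H:3]1N`

Bonds to make and break, by label: C8-C4, C3-O6, C3-C8 and C4-O6, all read off `C[C@H:8]1[C:4](=O)[O:6][C@@H:3]1N>>C/[CH:8]=[CH:3]/N.O=[C:4]=[O:6]`. The class of this step gathers steps that start from one molecule, drawn from two public data sets and recomputed alike, in each of which, as here, a carbon-carbon bond breaks, a carbon-oxygen bond breaks, a carbon-carbon single bond becomes a double bond and a carbon-oxygen single bond becomes a double bond. The class takes in which changing bonds share an atom and leaves out all else in a structure; in size the members go up to 9 non-hydrogen atoms.

The reactant is a beta-lactone, a four-membered ring of three carbons and one oxygen. C8 bears a methyl group and one hydrogen, and it is bonded to the carbonyl carbon C4. C4 carries the exocyclic carbonyl oxygen and is bonded to the ring oxygen O6. O6 is bonded to C3, which bears an amino group and one hydrogen and is also bonded to C8. C3 and C8 are both stereocentres as drawn. One molecule gives two here: C8-C4 breaks and C3-O6 breaks, which opens the ring at two opposite bonds. C3-C8 rises to a double bond, and C4-O6 rises to a double bond. New are the enamine `C/C=C/N`, with the methyl and amino groups trans across that double bond, and carbon dioxide `O=[C:4]=[O:6]`, in which C4 now has double bonds to both oxygens. At the saddle point the reacting atoms form a ring of four atoms.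

Both barriers are electronic energies in the gas phase, counted from the minimum at the reactant end of the path, on geometries from B3LYP-D3(BJ)/def2-SVP. This step's barrier is 17.9 kcal/mol at B3LYP-D3(BJ)/def2-SVP and 22.4 kcal/mol at ωB97M-V/def2-TZVP: it moves by +4.5 kcal/mol. In its class, 99 steps computed alike, the same change comes to +3.8 kcal/mol in the median and to between +1.7 kcal/mol and +5.4 kcal/mol in eight of ten: this step lies inside that span. For a next step computed alike expect the barrier at ωB97M-V/def2-TZVP within 2.1 kcal/mol of its barrier at B3LYP-D3(BJ)/def2-SVP plus the class's median: eight of ten or more of the counted steps lay inside. This step's own two misses: 4.5 kcal/mol with nothing added, 0.7 kcal/mol with the median added (21.7 kcal/mol against 22.4 kcal/mol); the second is within the allowance. This step is itself among the 99 steps counted.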